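Today's reaction: `[N-:4]=[N+:6]=[O:1].CC(C)C[CH:5]=[CH2:3]>>CC(C)C[C@H:5]1[O:1][N:6]=[N:4][CH2:3]1`.

O1-C5 and N4-C3 are the two bonds to make, and no bond breaks outright as drawn: O1-N6 drops to a single bond, and C5-C3 drops to a single bond. One molecule is nitrous oxide, a chain of three atoms with N6 in the middle, N4 at one end and O1 at the other; N6 carries the positive formal charge and N4 the negative one. The other is a terminal alkene of six carbons, with its double bond between C3 and C5. C3 is the methylene end, bearing two hydrogens. C5 carries one hydrogen and an isobutyl group, whose methylene is bonded directly to C5 and leads on to a carbon with two methyl groups. The product has one new ring of five atoms, O1, N6, N4, C3 and C5, with both formal charges gone; C3 now bears N4, and C5 is a stereocentre bearing O1, C3, its hydrogen and the isobutyl group.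

This reaction's class has a card (a summary in numbers, counted over reactions of one class), which rests on 32 reactions of our own computing; each is, as drawn, a 1,3-dipolar cycloaddition of nitrous oxide to an alkene; they all pair nitrous oxide with N-allylmaleimide, or a monosubstituted or 1,1-disubstituted alkene; the card takes, of each reaction, the path that bonds the substituted carbon of the alkene to the oxygen end of the dipole. Electronic energies throughout, at ωB97M-V/def2-TZVP//B3LYP-D3(BJ)/def2-SVP in the gas phase; barriers are measured from the separated molecules. The card's median barrier is 27.8 kcal/mol, and eight of ten of its barriers lie between 27.0 kcal/mol and 28.4 kcal/mol. For a member left out, the estimate by the others' median lies 0.6 kcal/mol from its calculated barrier on the mean; it comes within two kcal/mol for 97% of the members. Without this reaction in the count the card's median, its estimate, is 27.8 kcal/mol. Calculated, this reaction's barrier is 27.8 kcal/mol. Held against the range that eight in ten of the card's barriers fill, this barrier lies inside it. The estimate came out exactly right, to the tenth; the card's mean error is 0.6 kcal/mol. At the saddle point, O1-C5 measures 2.11 Å to 2.23 Å in eight of ten of the card's reactions, 2.13 Å by the card's estimate and 2.11 Å in the calculation; N4-C3 measures 1.91 Å to 2.01 Å in eight of ten of the card's reactions, 1.97 Å by the card's estimate and 2.00 Å in the calculation.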